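Before any number is trusted, it pays to see what the drawings alone give. One partner is `C/[N+:7]([O-:4])=[CH:6]/c1ccc(Cl)cc1`. Its carbon C6 carries one hydrogen and a para-chlorophenyl ring, and it is drawn with a double bond to N7. N7 holds a methyl group and a formal positive charge, and its neighbour O4 holds the formal negative charge. The other partner is `C1[CH:1]=[CH:5]1`, a ring of three carbons in which C1 and C5 share the double bond and are both tied to the same methylene carbon.

The product is `C[N:7]1[O:4][C@H:5]2C[C@H:1]2[C@@H:6]1c1ccc(Cl)cc1`. Reading it against the two partners, C6-C1 forms and O4-C5 forms. The bond C6-N7 drops to a single bond, and C1-C5 drops to a single bond as well. In the drawn product a ring of five atoms shares an edge with the ring of three carbons. At the saddle point the reacting atoms form a ring of five atoms, and the arrangement is endo.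

That much is bookkeeping. What has to be known beyond it? Where on the path does the transition state lie? How long are the two new bonds there, and has one come further than the other? How high is the climb, and what remains to be done near the product end?

Two conventions must be fixed, or the numbers mean nothing. For the bonds, by bond order is meant the Wiberg bond order in the IAO basis. For the energies, energies are given in electronic energy at B3LYP-D3(BJ)/def2-SVP in the gas phase, unless something else is named, and a barrier is counted from the complex of the two partners.

Now to the top of the path, where the thing to look at is the pair of gaps C6-C1 and O4-C5. In the calculation, at 42% of the stretch of the path in which the bonds change the electronic energy at B3LYP-D3(BJ)/def2-SVP in the gas phase is 12.1 kcal/mol above the complex of the two partners, with C6-C1 at 2.25 Å (bond order 0.31), O4-C5 at 2.12 Å (0.32). Is that a place on the reactant side or the product side of the bond changes? Judged by how far the bond changes have come, the transition state is early. And which of the two new bonds has the advantage at this point? The bond orders settle it: at the transition state, O4-C5 and C6-C1 are about equally far along. Does the path pause anywhere between the partners and the product? Along the path the bonds change in one stage.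

How much weight can the height of the climb bear? The level of the geometry yields a barrier in electronic energy above the complex of the two partners at B3LYP-D3(BJ)/def2-SVP in the gas phase that comes to 12.1 kcal/mol. A second look at the same geometries returns a barrier in electronic energy above the complex of the two partners at ωB97M-V/def2-TZVP//B3LYP-D3(BJ)/def2-SVP in the gas phase that comes to 14.8 kcal/mol.

What is left is the product end, and there the same two distances are the ones to inspect, along with the energy. The computed path shows that at 97% of the stretch of the path in which the bonds change the electronic energy at B3LYP-D3(BJ)/def2-SVP in the gas phase is 28.3 kcal/mol below the complex of the two partners, with C6-C1 at 1.62 Å (bond order 0.92), O4-C5 at 1.53 Å (0.90).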